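Question: which bonds does this step make, which does it lose, and how does the step stand within its class?

Answer: In the ketene `C[CH:9]=[C:1]=O`, C9 carries a methyl group and one hydrogen, and C1, double-bonded to C9, carries the oxygen. In the alkene `C1CO[CH:4]=[CH:3]C1`, C4 carries one hydrogen and the ring oxygen, while C3 carries one hydrogen and a ring methylene group; that ring has six members, with C3 and C4 as its double-bonded pair. The product side holds one molecule, the cyclobutanone `C[C@@H:9]1[C:1](=O)[C@H:3]2CCCO[C@@H:4]12`. The step drawn here, read from left to right, is a [2+2] cycloaddition of a ketene with an alkene to a cyclobutanone.

Two bonds are new in the product: C9-C4 forms, joining the methyl-bearing carbon to the carbon beside the ring oxygen, and C1-C3 forms, joining the carbonyl carbon to the carbon beside the ring methylene group. C9-C1 drops to a single bond, and C3-C4 drops to a single bond. The new four-membered ring consists of C9, C1, C3 and C4, and it is fused to the six-membered ring through C3 and C4. C9, C3 and C4 are drawn as stereocentres, and C1 is the ketone carbon between C9 and C3.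

Each reaction energy is taken between the separate, relaxed molecules of the two sides; the energies are electronic, in the gas phase; the geometries come from B3LYP-D3(BJ)/def2-SVP and stay the same at both levels. The reaction energy of this step is -24.6 kcal/mol at B3LYP-D3(BJ)/def2-SVP, -18.0 kcal/mol at B3LYP-D3(BJ)/def2-TZVP; the shift is +6.6 kcal/mol. Within the class, over 85 counted steps, the same change of level shifts the reaction energy by +6.3 kcal/mol in the median, by +5.6 kcal/mol to +7.1 kcal/mol in eight of ten; among those counted, this step lies inside that span. Given a further step of the class, its reaction energy at B3LYP-D3(BJ)/def2-SVP plus 6.3 kcal/mol stands for the one at B3LYP-D3(BJ)/def2-TZVP; 0.8 kcal/mol is the margin, that span's farthest reach from its median; the margin tells how well the one level can stand in for the other in this class, not how accurate either is. Worked on this step, -24.6 kcal/mol plus 6.3 kcal/mol makes -18.3 kcal/mol, against -18.0 kcal/mol at B3LYP-D3(BJ)/def2-TZVP, a gap of 0.3 kcal/mol, inside the margin. This step's reaction energy is better taken from ωB97M-V/def2-TZVP, which on the same geometries gives -25.5 kcal/mol.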